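Student: In this cyclopentadiene with the acetoxymethyl side chain, how does the ring hydrogen get from one carbon to the next, and how high is the hill on the way?

Tutor: Let us stand at the reactant end, where every bond is still as drawn. The reactant is `CC(=O)OC[C@H:9]1[CH:6]=[CH:4][CH:1]=[CH:5]1`. Its ring has five carbons. C9 carries the side chain and the hydrogen H9, and its two ring neighbours are C6 and C5. The ring holds two double bonds, C6-C4 and C1-C5, with the single bond C4-C1 between them. The product is `CC(=O)OC[C:9]1=[CH:6][CH:4]=[CH:1][CH2:5]1`. There the former H9 stands on C5, the neighbour of C9, and the side chain is untouched.

Comparing the two drawings gives the list of changes. H9-C9 breaks. H9-C5 forms. C9-C6 rises to a double bond, and so does C4-C1. C6-C4 drops to a single bond, and so does C1-C5. The hydrogen moves by one ring position and the two double bonds move round with it.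

Three things are open. How high is the barrier? Where on the path does the transition state lie? And does the path run in one stage or in several?

Two conventions are needed for the walk. For the energies, barriers are counted from the minimum at the reactant end of the path; unless something else is named they are given in electronic energy, in the gas phase, at B3LYP-D3(BJ)/def2-SVP. For the bonds, by bond order is meant the Wiberg bond order in the IAO basis, by charge the IAO charge.

Now we set out from the reactant side and keep our eyes on H9 and its two carbon partners, C9 and C5. In the calculation, at 24% of the stretch of the path in which the bonds change the electronic energy at B3LYP-D3(BJ)/def2-SVP in the gas phase is 13.4 kcal/mol above the minimum at the reactant end of the path, with H9-C5 at 1.74 Å (bond order 0.07), H9-C9 at 1.13 Å (0.77).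

Next comes the top of the hill. As for its place, the transition state lies at 55% of the stretch of the path in which the bonds change. In terms of the bonds, judged by how far the bond changes have come, the transition state is central. The height at that summit comes out as a 24.3 kcal/mol barrier in electronic energy above the minimum at the reactant end of the path at B3LYP-D3(BJ)/def2-SVP in the gas phase. A second energy evaluation on the same geometries yields a 25.0 kcal/mol barrier in electronic energy above the minimum at the reactant end of the path at ωB97M-V/def2-TZVP//B3LYP-D3(BJ)/def2-SVP in the gas phase.

How do the two bonds to H9 share the stretch? For the one, H9-C9 reaches half of its change at 54% of the stretch of the path in which the bonds change. For the other, H9-C5 reaches half of its change at 57% of that stretch. On the shape of the whole route, the path has a single stage.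

What remains is the product side of the hill. Look once again at the same three atoms, H9 with C9 and C5, and read the two distances and bond orders against those of the stop on the reactant side. Beyond the summit, at 74% of the stretch of the path in which the bonds change the electronic energy at B3LYP-D3(BJ)/def2-SVP in the gas phase is 17.6 kcal/mol above the minimum at the reactant end of the path, with H9-C5 at 1.17 Å (bond order 0.70), H9-C9 at 1.55 Å (0.16).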